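`[Cl:9][C:6][Cl:7].COC(=O)OC(C)(C)[C:5]#[CH:3]>>COC(=O)OC(C)(C)[C:5]1=[CH:3][C:6]1([Cl:9])[Cl:7]`

`[Cl:9][C:6][Cl:7].COc1ccccc1C(C)(C)[C:5]#[CH:3]>>COc1ccccc1C(C)(C)[C:5]1=[CH:3][C:6]1([Cl:9])[Cl:7]`

The two reactions shown share their class: either one, taken from left to right as drawn, is an addition of a singlet carbene to an alkyne (a cyclopropene forms).

One group is exchanged between the two structures: a methoxycarbonyloxy group in the methoxycarbonyloxy member, a 2-methoxyphenyl group in the 2-methoxyphenyl member. On the left-hand side of each reaction stand two separate molecules. One is the carbene, in which C6 is bonded to Cl9 and Cl7 and to no other atom. The other is a terminal alkyne with the triple bond C3-C5; C3 carries a hydrogen, and C5 is bonded to a carbon bearing two methyl groups. On the right-hand side stands a single molecule, a cyclopropene with a three-membered ring. In both members the right-hand side has two bonds that the left-hand side lacks, C6-C3 and C6-C5, and the ring consists of C3, C5 and C6. No bond is gone. C3-C5 is drawn as a triple bond on the left and as a double bond on the right. The exchanged group is attached to the carbon with the two methyl groups, on the left-hand side and on the right-hand side alike. It stands on no atom whose bonds change, nor next to one: the carbon with the methyl groups separates it from C5. In the methoxycarbonyloxy member an oxygen links that carbon to a carbonyl carbon bearing a methoxy group. In the 2-methoxyphenyl member a benzene ring is bonded directly to that carbon, with a methoxy group on the ring atom adjacent to the point of attachment.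

In the solvent model no structure is relaxed again: reactants and products stand as optimised in the gas phase; a reaction energy is, for both members, the difference between the separate, relaxed molecules of the two sides, left-hand side subtracted from right-hand side; what is compared throughout is the electronic reaction energy at B3LYP-D3(BJ)/def2-SVP; reaction energies are ranked with their signs, the more negative being the lower, and not ranked at 1.0 kcal/mol or less apart. The methoxycarbonyloxy member's reaction energy in the gas phase amounts to -75.6 kcal/mol, the 2-methoxyphenyl member's to -77.0 kcal/mol; the 2-methoxyphenyl member's reaction energy is the lower of the two, by 1.4 kcal/mol. The reaction energies in a conductor-like polarizable continuum model of toluene are -74.9 kcal/mol (the methoxycarbonyloxy member) and -76.8 kcal/mol (the 2-methoxyphenyl member); the 2-methoxyphenyl member's reaction energy is the lower of the two, by 1.9 kcal/mol. Run the 2-methoxyphenyl member's reaction forwards and the methoxycarbonyloxy member's backwards, on paper: the energy of that exchange is the 2-methoxyphenyl member's reaction energy less the methoxycarbonyloxy member's. Putting the conductor-like model of toluene in place of the gas phase shifts the methoxycarbonyloxy member's reaction energy by +0.7 kcal/mol and the 2-methoxyphenyl member's by +0.2 kcal/mol; that takes the difference from -1.4 kcal/mol to -1.9 kcal/mol: a change of 0.5 kcal/mol. For this class the count runs over 249 pairs, which draw on 147 reactions: by size, reaction energies shift by 0.3 kcal/mol in the median and differences change by 0.2 kcal/mol; eight in ten differences change by no more than 0.4 kcal/mol; 101 pairs can be ranked in the gas phase, and in the conductor-like model of toluene the ranking is unchanged in 82, reversed in none and lost, as too close, in 19; this pair was itself counted for the class. For one more pair from the class, take the difference in the conductor-like model of toluene to be its value in the gas phase: within 0.4 kcal/mol of that value eight times out of ten; in 82 of the 101 ranked pairs the lower member stays the same; for a single reaction energy the median shift is 0.3 kcal/mol: above a difference's 0.2 kcal/mol, yet under twice that; the accuracy of the continuum model is not what these counts test. This pair: a change of 0.5 kcal/mol in the difference, outside the 0.4 kcal/mol that covers eight pairs in ten; and the 2-methoxyphenyl member keeps the lower reaction energy from the gas phase to the conductor-like model of toluene.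

How often such an estimate holds was counted on some computed cases of the class; for further cases it may hold less often.

The gas-phase reaction energies are better taken from ωB97M-V/def2-TZVP, which on the same geometries gives -69.2 kcal/mol for the methoxycarbonyloxy member and -70.4 kcal/mol for the 2-methoxyphenyl member.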